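`C[C@:9]1(c2cccc([N+](=O)[O-])c2)[CH2:2][C:3](=O)[O:1]1`

Study notes, the lactone that falls apart into two molecules. C9 carries a methyl group and a phenyl ring with a nitro group at the meta position, and it is bonded to O1 and to C2. C2 is a methylene group between C9 and C3. C3 is the carbonyl carbon, and its second oxygen is the ring oxygen O1. The drawn lactone is a four-membered ring.

Two bonds break: C2-C9 and O1-C3. C2-C3 rises to a double bond, and C9-O1 rises to a double bond. What comes out is the ketone `CC(=O)c1cccc([N+](=O)[O-])c1` and ketene `C=C=O`.

The forecaster reasoned that two strong ring bonds would be traded for two pi bonds, one of them in the high-energy ketene. It expected the products to lie above the reactant, in a clearly endothermic reaction. The forecaster judged that the transition state would be late and would carry product character. It expected a further cost for partial charge separation, and it expected both costs to appear in the barrier.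

Barriers are counted from the reactant at its lowest located minimum; unless something else is named they are given in electronic energy, in the gas phase, at ωB97M-V/def2-TZVP//B3LYP-D3(BJ)/def2-SVP. For the saddle point of this step, the calculation gives a 54.4 kcal/mol barrier in electronic energy above the reactant at its lowest located minimum at ωB97M-V/def2-TZVP//B3LYP-D3(BJ)/def2-SVP in the gas phase. On the height of the climb, the blind forecast of 48.0 kcal/mol for the barrier in electronic energy above the reactant at its lowest located minimum at ωB97M-V/def2-TZVP//B3LYP-D3(BJ)/def2-SVP in the gas phase was 6.4 kcal/mol too low. The far end of the step sits at a reaction energy of 26.8 kcal/mol in electronic energy between the separate, relaxed molecules of the two sides at ωB97M-V/def2-TZVP//B3LYP-D3(BJ)/def2-SVP in the gas phase. The blind forecast of 21.0 kcal/mol for the reaction energy in electronic energy between the separate, relaxed molecules of the two sides at ωB97M-V/def2-TZVP//B3LYP-D3(BJ)/def2-SVP in the gas phase was 5.8 kcal/mol too low.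

From where is the barrier counted? The reactant is one molecule, and the minimum at the reactant end of the path is a starting point of its own: from there the count comes to a 54.4 kcal/mol barrier in electronic energy above the minimum at the reactant end of the path at ωB97M-V/def2-TZVP//B3LYP-D3(BJ)/def2-SVP in the gas phase.

Next, the level of theory: the barrier in electronic energy above the reactant at its lowest located minimum in the gas phase, always with the saddle point and the minima on both sides as optimised at B3LYP-D3(BJ)/def2-SVP, comes to 47.7 kcal/mol at B3LYP-D3(BJ)/def2-SVP, 47.9 kcal/mol at B3LYP-D3(BJ)/6-31G(d), 51.5 kcal/mol at PBE0-D3(BJ)/def2-TZVP, 55.2 kcal/mol at ωB97X-D/def2-TZVP and 54.4 kcal/mol at ωB97M-V/def2-TZVP. Now each one against the geometry's own level. First the smaller basis, where going from B3LYP-D3(BJ)/def2-SVP to B3LYP-D3(BJ)/6-31G(d)//B3LYP-D3(BJ)/def2-SVP, in electronic energy in the gas phase, moves the barrier, counted from the reactant at its lowest located minimum, by 0.2 kcal/mol, which counts as about the same. Then the first of the other functionals: going from B3LYP-D3(BJ)/def2-SVP to PBE0-D3(BJ)/def2-TZVP//B3LYP-D3(BJ)/def2-SVP, in electronic energy in the gas phase, raises the barrier, counted from the reactant at its lowest located minimum, by 3.8 kcal/mol. Likewise, going from B3LYP-D3(BJ)/def2-SVP to ωB97X-D/def2-TZVP//B3LYP-D3(BJ)/def2-SVP, in electronic energy in the gas phase, raises the barrier, counted from the reactant at its lowest located minimum, by 7.5 kcal/mol.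

Last come the solvents. For acetonitrile, going from the gas phase to a conductor-like polarizable continuum model of acetonitrile at B3LYP-D3(BJ)/def2-SVP, in electronic energy, moves the barrier, counted from the reactant at its lowest located minimum, by 0.5 kcal/mol, which counts as about the same, and going from the gas phase to the SMD (solvation model based on density) continuum model of acetonitrile at B3LYP-D3(BJ)/def2-SVP, in electronic energy, moves the barrier, counted from the reactant at its lowest located minimum, by 0.8 kcal/mol, which counts as about the same. For toluene, going from the gas phase to a conductor-like polarizable continuum model of toluene at B3LYP-D3(BJ)/def2-SVP, in electronic energy, moves the barrier, counted from the reactant at its lowest located minimum, by 0.3 kcal/mol, which counts as about the same, and going from the gas phase to the SMD (solvation model based on density) continuum model of toluene at B3LYP-D3(BJ)/def2-SVP, in electronic energy, moves the barrier, counted from the reactant at its lowest located minimum, by 0.7 kcal/mol, which counts as about the same.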